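In `FC(F)(F)/[CH:5]=[CH:1]/[CH:3]=[CH2:4].c1cncc(C[CH:8]=[O:2])c1>>FC(F)(F)[C@H:5]1[CH:1]=[CH:3][CH2:4][O:2][C@H:8]1Cc1cccnc1`, two bonds have to be made, C5-C8 and C4-O2, and the drawing marks no bond as cut in two. C8-O2 drops to a single bond, C5-C1 drops to a single bond and C3-C4 drops to a single bond, while C1-C3 rises to a double bond. The reacting atoms are C5, C1, C3, C4, O2 and C8, and at the transition state they form a ring of six atoms. The carbonyl partner is `[O:2]=[CH:8]Cc1cccnc1` in all seven members: C8 is the aldehyde carbon, O2 is its oxygen, and a methylene group joins C8 to a pyridine ring. No bond of that pyridine ring is drawn as changing.

What varies is the group on C5, the end of the diene that receives C8. C4 carries no group in any member, and C1 and C3 carry only hydrogen. Each varied group is thus bonded directly to a reacting atom, and none of them touches C8, O2 or C4. Read side by side, the dienes fall into four sets. In `[CH2:5]=[CH:1][CH:3]=[CH2:4]`, the hydrogen member, C5 is a plain methylene end. Three members put a single halogen atom directly on C5: the chloro member `[CH2:4]=[CH:3]/[CH:1]=[CH:5]/Cl`, the fluoro member `[CH2:4]=[CH:3]/[CH:1]=[CH:5]/F` and the bromo member `[CH2:4]=[CH:3]/[CH:1]=[CH:5]/Br`. Two put a carbon there, the methyl member `[CH2:4]=[CH:3]/[CH:1]=[CH:5]/C` and the trifluoromethyl member `[CH2:4]=[CH:3]/[CH:1]=[CH:5]/C(F)(F)F`. The nitro member `[CH2:4]=[CH:3]/[CH:1]=[CH:5]/[N+](=O)[O-]` puts on C5 a nitrogen that carries two oxygens. The product of the hydrogen member, `[CH:3]1=[CH:1][CH2:5][C@@H:8](Cc2cccnc2)[O:2][CH2:4]1`, has one stereocentre, at C8; the other six have a second one at C5, as in `O=[N+]([O-])[C@H]1C=CCO[C@H]1Cc1cccnc1`.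

Three things are open. How high is the barrier in each member, what does the group do to the charge at the atom that bears it, and what else changes from member to member along with the barrier?

A word on the basis of the energies comes ahead of them: unless the sentence names something else, read every energy as electronic energy at ωB97M-V/def2-TZVP on geometries from B3LYP-D3(BJ)/def2-SVP in the gas phase and every barrier as measured from the separated molecules. Setting the trifluoromethyl member beside the chloro member, the barrier in electronic energy above the separated molecules at ωB97M-V/def2-TZVP//B3LYP-D3(BJ)/def2-SVP in the gas phase for the trifluoromethyl member, 22.4 kcal/mol, and that for the chloro member, 23.1 kcal/mol, are about the same. The hydrogen member and the fluoro member form a second pair: the barrier in electronic energy above the separated molecules at ωB97M-V/def2-TZVP//B3LYP-D3(BJ)/def2-SVP in the gas phase for the hydrogen member, 24.1 kcal/mol, and that for the fluoro member, 23.9 kcal/mol, are about the same. Turning to the nitro group, the lowest barrier in electronic energy above the separated molecules at ωB97M-V/def2-TZVP//B3LYP-D3(BJ)/def2-SVP in the gas phase in the series is 20.7 kcal/mol, for the nitro member. The bromo member comes out with a barrier for the bromo member of 22.7 kcal/mol in electronic energy above the separated molecules at ωB97M-V/def2-TZVP//B3LYP-D3(BJ)/def2-SVP in the gas phase. The methyl member, the other one with a carbon on C5, has a barrier for the methyl member of 23.9 kcal/mol in electronic energy above the separated molecules at ωB97M-V/def2-TZVP//B3LYP-D3(BJ)/def2-SVP in the gas phase. Across all seven the calculation spans a range of 3.4 kcal/mol between the lowest and the highest value of the barrier in electronic energy above the separated molecules at ωB97M-V/def2-TZVP//B3LYP-D3(BJ)/def2-SVP in the gas phase in the series. The companion figure is a range of 4.5 kcal/mol between the lowest and the highest value of the barrier in electronic energy above the separated molecules at B3LYP-D3(BJ)/def2-SVP in the gas phase in the series.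

The varied group sits on C5, and the next quantity to ask about is the charge at that atom. By bond order is meant the Wiberg bond order in the IAO basis, by charge the IAO charge, at B3LYP-D3(BJ)/def2-SVP. For the molecules setting out, in rising order of the charge on C5 at the reactant end of the path: the hydrogen member, -0.29 e; the bromo member, -0.21 e, and the trifluoromethyl member, -0.21 e, about the same; the chloro member, -0.15 e; the methyl member, -0.12 e, and the nitro member, -0.10 e, about the same; the fluoro member, 0.16 e. Across the series the barrier in electronic energy above the separated molecules at ωB97M-V/def2-TZVP//B3LYP-D3(BJ)/def2-SVP in the gas phase shows no usable straight-line relation with the charge on C5 at the reactant end of the path. Does this order change by the time the saddle point is reached? In rising order of the charge on C5 at the transition state: the hydrogen member, -0.29 e; the bromo member, -0.22 e, and the trifluoromethyl member, -0.22 e, about the same; the chloro member, -0.17 e; the methyl member, -0.13 e, and the nitro member, -0.13 e, about the same; the fluoro member, 0.13 e. Does the charge on C5 at the transition state go along with the barrier here?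

Among the seven members, in six of the eleven pairs that differ in both, the lower barrier in electronic energy above the separated molecules at ωB97M-V/def2-TZVP//B3LYP-D3(BJ)/def2-SVP in the gas phase goes with the more positive charge on C5 at the transition state, in the other five with the more negative: the two do not go one way together; in one further pair the barrier differs though that charge does not.

Now the two forming bonds. Where on the path does the saddle point stand? The transition state is central in all seven members. How far have the bonds come in two members with quite different groups on C5? In the calculation, the two forming bonds have made 43% of their change in bond order on average at the transition state of the nitro member, and the two forming bonds have made 42% of their change in bond order on average at the transition state of the hydrogen member. How evenly do the two bonds change across the seven? In rising order of the synchronicity at the transition state: the fluoro member, 0.87, and the hydrogen member, 0.88, and the methyl member, 0.88, and the bromo member, 0.91, and the chloro member, 0.91, and the trifluoromethyl member, 0.91, about the same; the nitro member, 0.97.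

The remaining quantity is a length: the C5-C8 distance at the transition state, the gap across which the group-bearing end of the diene meets the aldehyde carbon. The optimised structures have C5-C8 measuring 2.08 Å at the transition state of the trifluoromethyl member, C5-C8 measuring 2.08 Å at the transition state of the chloro member and C5-C8 measuring 2.08 Å at the transition state of the bromo member. For two further groups on C5, the calculation has C5-C8 measuring 2.04 Å at the transition state of the hydrogen member and C5-C8 measuring 2.03 Å at the transition state of the fluoro member. The pair still open shows C5-C8 measuring 2.05 Å at the transition state of the methyl member and C5-C8 measuring 2.10 Å at the transition state of the nitro member. Does the C5-C8 distance at the transition state go along with the barrier here?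

Among the seven members, in every pair that differs in both, the lower barrier in electronic energy above the separated molecules at ωB97M-V/def2-TZVP//B3LYP-D3(BJ)/def2-SVP in the gas phase goes with the longer C5-C8 distance at the transition state; in five further pairs the barrier differs though that distance does not.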